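`N#C[C:8]1=[C:9](C#N)[C@@:1]2(c3c(F)c(F)c(F)c(F)c3F)[CH:2]=[CH:6][C@@H:3]1[CH2:10][CH2:11]2`

Bonds to track, C1-C11 and C3-C10, in this reaction: `N#C[C:8]1=[C:9](C#N)[C@@:1]2(c3c(F)c(F)c(F)c(F)c3F)[CH:2]=[CH:6][C@@H:3]1[CH2:10][CH2:11]2>>N#C[c:8]1[c:9](C#N)[c:1](-c2c(F)c(F)c(F)c(F)c2F)[cH:2][cH:6][cH:3]1.[CH2:10]=[CH2:11]`. The step drawn here, read from left to right, is a retro-Diels-Alder loss of an alkene from a bicyclooctadiene to an arene.

Reactant first, `N#C[C:8]1=[C:9](C#N)[C@@:1]2(c3c(F)c(F)c(F)c(F)c3F)[CH:2]=[CH:6][C@@H:3]1[CH2:10][CH2:11]2`. Two bridgehead carbons, C1 and C3, are joined by three bridges. One bridge is the pair C9 and C8, linked by a double bond, each carrying a cyano group; C9 is bonded to C1 and C8 to C3. Another is the pair C2 and C6, also linked by a double bond, each with one hydrogen; C2 is bonded to C1 and C6 to C3. The third is a saturated pair of methylene carbons, C11 on C1 and C10 on C3. Any two bridges plus the bridgeheads make a six-membered ring, so the reactant holds three such rings. C1 has no hydrogen: its fourth bond goes to a pentafluorophenyl group, five fluorines on a ring with no labelled atoms, and none of that ring's bonds changes. C3 has a hydrogen as its fourth substituent, and it keeps it. Both bridgeheads are stereocentres as drawn.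

Now the changes. Two bonds break, C1-C11 and C3-C10, and no bond forms between atoms that start out unbonded. C10-C11, a single bond in the reactant, rises to a double bond, and that pair leaves as ethene, `C=C`. In the ring that stays, C1-C9, C1-C2, C8-C3 and C3-C6 are single bonds in the reactant and gain double-bond character. C9-C8 and C6-C2 are the drawn double bonds, and they give some of theirs up.

New in `N#C[c:8]1[cH:3][cH:6][cH:2][c:1](-c2c(F)c(F)c(F)c(F)c2F)[c:9]1C#N` is the benzene ring, running C1, C2, C6, C3, C8, C9, with its two cyano groups on neighbouring carbons and the pentafluorophenyl group on C1 beside them, now a bond between two arene rings.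

Both barriers count from the reactant at its lowest located minimum, at B3LYP-D3(BJ)/def2-SVP, with geometries and harmonic frequencies of that level, as an ideal gas at 298.15 K and 1 atm; in this class one molecule passes through the saddle point. The Gibbs free energy of activation is the electronic barrier plus the changes in zero-point energy and thermal enthalpy, plus the entropy term, which is minus the temperature times the change in entropy. 28.6 kcal/mol in electronic energy, 25.6 kcal/mol in free energy: a correction of -3.0 kcal/mol. The entropy term alone comes to -0.8 kcal/mol: a single molecule keeps its translation and nearly all its rotation on the way to the saddle point. 113 reactions of the class are counted: their median correction is -3.0 kcal/mol, and four of five run from -3.4 kcal/mol to -2.7 kcal/mol; here it lies inside that range. A margin of 0.4 kcal/mol around the electronic barrier less 3.0 kcal/mol took in at least four in five of these reactions: keep it for a further reaction. For this reaction the median correction gives 25.6 kcal/mol, the computed barrier 25.6 kcal/mol: a gap of 0.0 kcal/mol, inside the margin. This step's electronic barrier is better taken from ωB97M-V/def2-TZVP, which on the same geometries gives 36.2 kcal/mol.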